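We begin with what the drawing gives us. Here is the first member as a reaction: `COC(=O)CC[C@H:3]([CH2:2]C)[O:6][C:7](SC)=[S:8]>>COC(=O)CC/[CH:3]=[CH:2]/C.CS[C:7](=[O:6])[SH:8]`. C3 carries O6, O6 is joined to C7, and C7 carries the thiocarbonyl sulfur S8 and a methylthio group. C2 stands next to C3 and bears H2 and a methyl group. The second member starts from the reactant `C[CH2:2][C@H:3](CCOC(C)=O)[O:6][C:7](=[S:8])SC`. Its C3 again carries O6, and its C2 again bears H2.

What have we changed? Both tails leave C3 through one methylene, and the varied group hangs on that methylene: (methoxycarbonyl)methyl in one member, acetoxymethyl in the other. The change sits further off, on no atom that gains or loses a bond and next to none. Around the reacting atoms, H2-S8 forms while H2-C2 and C3-O6 break, and C2, C3, O6, C7, S8 and H2 make up a ring of six atoms at the transition state. In the same step C2-C3 rises to a double bond, O6-C7 rises to a double bond and C7-S8 drops to a single bond.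

The forecaster reasoned that the influence of the tail would be remote and mainly inductive. It expected a group drawing electron density from C3 to raise the barrier slightly. It thought the ester oxygen of the acetoxymethyl member would be the stronger acceptor at short range. It expected the (methoxycarbonyl)methyl member to have the slightly lower barrier. It concluded that the two barriers would be the same within tolerance.

Here the level is ωB97M-V/def2-TZVP//B3LYP-D3(BJ)/def2-SVP in the gas phase, energies are told in electronic energy and a barrier is measured from the reactant at its lowest located minimum, save where something else is named. The blind forecast that the two barriers would come out about the same does not hold: the barrier in electronic energy above the reactant at its lowest located minimum at ωB97M-V/def2-TZVP//B3LYP-D3(BJ)/def2-SVP in the gas phase for the (methoxycarbonyl)methyl member, 43.0 kcal/mol, is higher than that for the acetoxymethyl member, 40.0 kcal/mol. On the size of the gap, the blind forecast of 0.6 kcal/mol for the gap between the two barriers in electronic energy above the reactant at its lowest located minimum at ωB97M-V/def2-TZVP//B3LYP-D3(BJ)/def2-SVP in the gas phase came out 2.4 kcal/mol too small. Between the two members, the barrier in electronic energy above the reactant at its lowest located minimum at ωB97M-V/def2-TZVP//B3LYP-D3(BJ)/def2-SVP in the gas phase of the acetoxymethyl member lies 3.0 kcal/mol below that of the (methoxycarbonyl)methyl member.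

Now we open up each transition state. Bond orders are Wiberg bond orders in the IAO basis and charges are IAO charges, at B3LYP-D3(BJ)/def2-SVP. The tail hangs on C3. The bond to ask about next is C3-O6. At the transition state of the (methoxycarbonyl)methyl member, C3-O6 is further along than H2-C2, and C3-O6 is further along than H2-S8 at the transition state of the (methoxycarbonyl)methyl member. On the other side of the board, at the transition state of the acetoxymethyl member, C3-O6 is further along than H2-S8, and C3-O6 is further along than H2-C2 at the transition state of the acetoxymethyl member.

We then ask how much has changed overall and where the charge sits. The two members are about the same in the mean share of their change in bond order that the three forming and breaking bonds have made, the charge on H2, the charge on C2, the charge on C3, the charge on O6, the charge on S8 and the synchronicity, all at the transition state. Along the path, the transition state is central in both members.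

Where does each reaction end? The reaction energy in electronic energy between the separate, relaxed molecules of the two sides at ωB97M-V/def2-TZVP//B3LYP-D3(BJ)/def2-SVP in the gas phase for the (methoxycarbonyl)methyl member, 15.0 kcal/mol, is higher than that for the acetoxymethyl member, 13.4 kcal/mol. Finally, the barrier in electronic energy above the reactant at its lowest located minimum at B3LYP-D3(BJ)/def2-SVP in the gas phase for the (methoxycarbonyl)methyl member, 37.7 kcal/mol, is higher than that for the acetoxymethyl member, 34.1 kcal/mol.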